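Take the step below and ask one thing: of its two breaking bonds, which goes first?

Here it is: `CC(=O)[C@:2]1(C)[CH2:5][N:6]1[N:8]=O>>CC(=O)[C:2](C)=[CH2:5].O=[N+:8]=[N-:6]`

The step drawn here, read from left to right, is a cheletropic loss of nitrous oxide from an N-nitrosoaziridine.

Now read the left side, `CC(=O)[C@:2]1(C)[CH2:5][N:6]1[N:8]=O`. The reactant holds a three-membered ring. Its ring atoms are C2, C5 and N6. What sits on them? C2 carries a methyl group and an acetyl group, C5 is a plain methylene, and N6 carries the nitroso group through N8. So the two ring carbons differ: one bears two carbon substituents, the other bears hydrogens alone.

Now the right side. C2-N6 breaks and C5-N6 breaks. Between the two carbons, C2-C5 rises to a double bond. N6 leaves with N8 and its oxygen, and N6-N8 rises to a double bond.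

That leaves you with some questions. Do the two ring bonds go in one event, or does an intermediate lie between? If it is one event, do they stretch evenly? Does the nitrogen or a carbon take up charge on the way? How high is the pass, and where does the step end?

Take the question of an intermediate. The path runs in one stage.

What happens to the ring on the way up? The optimised reactant has C2-N6 at 1.45 Å at the reactant end of the path and C5-N6 at 1.42 Å. The structure at the top of the path has 1.94 Å for C2-N6 and 1.56 Å for C5-N6 at the transition state.

To put a measure on that, turn to bond orders. The charges are IAO charges and the bond orders are of Wiberg's kind, in the IAO basis, at B3LYP-D3(BJ)/def2-SVP. The bond order of C2-N6 at the transition state, 0.47, is smaller than that of C5-N6, 0.78. How far has each bond travelled? C2-N6 has covered 48% of the way to its product bond order at the transition state, while C5-N6 has covered 20% of the way to its product bond order. So which goes first? Along the path C5-N6 lags behind C2-N6.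

What of the two bonds that gain order? The same structure has C2-C5 with a bond order of 1.14 at the transition state and N6-N8 with a bond order of 1.44.

And where does the saddle point lie between the two ends? The two breaking bonds have made 34% of their change in bond order on average, and the saddle point is early.

Now the charge. Compare -0.10 e on N6 at the reactant end of the path with -0.22 e on N6 at the transition state. Then compare 0.07 e on C2 at the reactant end of the path with 0.09 e on C2 at the transition state.

How high is the pass, then? The level is ωB97M-V/def2-TZVP//B3LYP-D3(BJ)/def2-SVP in the gas phase and the energies are given in free energy (harmonic, 1 M), unless something else is named; a barrier is counted from the minimum at the reactant end of the path. The calculation gives a barrier of 21.7 kcal/mol in free energy (harmonic, 1 M) above the minimum at the reactant end of the path at ωB97M-V/def2-TZVP//B3LYP-D3(BJ)/def2-SVP in the gas phase.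

What does a surrounding medium do to the climb? Going from the gas phase to the SMD (solvation model based on density) continuum model of acetonitrile at B3LYP-D3(BJ)/def2-SVP, in electronic energy, lowers the barrier, counted from the reactant at its lowest located minimum, by 1.5 kcal/mol.

And where does the step end? It closes with a reaction energy of -33.4 kcal/mol in free energy (harmonic, 1 M) between the minima at the two ends of the path at ωB97M-V/def2-TZVP//B3LYP-D3(BJ)/def2-SVP in the gas phase.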